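Every bond survives this step: nothing forms, nothing breaks, and start and end carry one drawing. That holds for both of today's examples, `c1c(cc(cc1)C1C[CH2:5][N:3]([CH2:4]C1)[C:2](=[O:1])C(CC)CC)OC`, molecule A, and `[N:11]1([C:7](c2c(nc(COc3ccccc3)o2)C[CH2:10]1)(C)C)[C:6]([c:8]1ccc(cc1)F)=[O:9]`, molecule B.

Each shows a turn around the bond from carbon to nitrogen of a tertiary amide. Reading the drawings, the core is shared: a carbonyl carbon holds an oxygen and a ring nitrogen, and that nitrogen sits in a six-membered ring with no hydrogen on it. In molecule A the axis is C2-N3, with O1 on C2; in molecule B it is C6-N11, with O9 on C6. Behind the geometries and energies stands a neural network potential named OrbMol v2.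

Around the axis the two part ways. C2 holds a branched alkyl carbon with ethyl arms, while C6 holds C8, a member of a para-fluorophenyl ring. N3 has C4 and C5 beside it, both ring methylene carbons, and a methoxyphenyl group sits on the ring carbon across from the nitrogen. N11 has the methylene C10 on one flank and C7, carrying methyl groups, on the other; its ring is also fused to an oxazole with a phenoxymethyl arm.

Take the piperidine ring first, watching which neighbour of the nitrogen faces the carbonyl oxygen. C5 and C4 of molecule A trade places: C5 is on the side of O1 in the first minimum, C4 in the second minimum. The drawing makes C5 and C4 of molecule A equivalent: the two ends differ only in how the rest is folded. At the transition state C2-N3 of molecule A comes to 1.44 Å; it is 1.36 Å in the first minimum and 1.36 Å in the second minimum.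

Then the fused ring, with the same watch on the oxygen. In the first minimum C10 of molecule B stands on the side of O9, and in the second minimum C7 does. The group joined through C6-C8 of molecule B turns as well. C6-N11 of molecule B is 1.38 Å in the first minimum, 1.44 Å at the saddle point and 1.39 Å in the second minimum. The potential stands in for ωB97M-V/def2-TZVPD.

How much energy does the turn cost each one? The zero is the first minimum, in gas-phase electronic energy. The profiles give a climb of 16.8 kcal/mol to the saddle point for molecule A and a saddle point 7.4 kcal/mol above the start for molecule B. A single starting conformer stands behind each barrier. The end minus the start of molecule A is 0.4 kcal/mol, too little to call one the lower. The step of molecule B ends 2.3 kcal/mol above its start. The barrier of molecule A is 9.4 kcal/mol higher than that of molecule B.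

Set that gap beside the drawings: a branched alkyl carbon on one carbonyl, an aromatic ring on the other. These are different molecules, so a gap in barrier need not come from the axis alone.

Note to self: the fused oxazole, the phenoxymethyl arm and the methoxyphenyl group all ride along in those totals. A single transition state was computed in each molecule, and others may exist.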